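How high a barrier stands between this bicyclic adduct and carbon dioxide, and how do its bonds give way along the path?

Let us read the drawing together: `CO[C:5]1=[C:6](C)[C@@:11]2(F)[C:9](=O)[O:10][C@@H:2]1[CH:4]=[CH:8]2>>O=[C:9]=[O:10].CO[c:5]1[cH:2][cH:4][cH:8][c:11](F)[c:6]1C`. C11 carries the fluorine and is bonded to C9, the carbonyl carbon of the bridge. C2 carries a hydrogen and is bonded to O10, the other bridge atom. Beside C2 stands C5 with its methoxy group, and beside C11 stands C6 with its methyl group. The drawn double bonds of the carbon ring are C6-C5 and C8-C4. Two bonds break: C11-C9 and C2-O10. As drawn, from left to right, this step is a retro-Diels-Alder loss of carbon dioxide from the bicyclic adduct of a 2-pyrone and an alkyne.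

Now take the reasoning slowly, as it was made from the structures alone. The forecaster reasoned that both bonds would break across a single transition state, with no intermediate on the way. It reasoned that C2-O10 would stretch ahead of C11-C9 because positive character on C2 would spread onto C5 and its methoxy group, but that premise is mistaken: conjugation can carry such charge to C6 and C8, not to C5 or its methoxy group. The forecaster thought that O10 would carry negative charge at the same time. Breaking C11-C9 first would put negative charge on C11, and the forecaster thought that the fluorine there would give only inductive help. The forecaster judged that the transition state would be central because two strong bonds would both have to stretch. The forecaster thought that this loss of carbon dioxide would take moderate heating and that the methoxy group would lower the barrier somewhat.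

Before we walk the path, we need a common yardstick. Unless something else is named, an energy here is an electronic energy at B3LYP-D3(BJ)/def2-SVP in the gas phase and a barrier is counted from the minimum at the reactant end of the path. Bond orders are Wiberg bond orders in the IAO basis.

Keep your eye on C11-C9 and C2-O10 as we go. Once 4% of the stretch of the path in which the bonds change lies behind, the electronic energy at B3LYP-D3(BJ)/def2-SVP in the gas phase has come to 5.2 kcal/mol above the minimum at the reactant end of the path; C11-C9 measures 1.58 Å (bond order 0.84), C2-O10 measures 1.60 Å (0.80).

Where does the transition state lie? 32% of the stretch of the path in which the bonds change lies before the transition state. The blind forecast that the transition state would be central does not hold: judged by how far the bond changes have come at the transition state, 36% on average (under 40% early, over 60% late), the transition state is early; the per cent of the stretch says where it lies on the way, which is another measure.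

How high is that transition state? One computed answer is a barrier that comes to 18.7 kcal/mol in electronic energy above the minimum at the reactant end of the path at ωB97M-V/def2-TZVP//B3LYP-D3(BJ)/def2-SVP in the gas phase. The path itself has a barrier that comes to 13.7 kcal/mol in electronic energy above the minimum at the reactant end of the path at B3LYP-D3(BJ)/def2-SVP in the gas phase. The blind forecast of 28.0 kcal/mol for the barrier in electronic energy above the minimum at the reactant end of the path at B3LYP-D3(BJ)/def2-SVP in the gas phase was 14.3 kcal/mol too high.

Do C2-O10 and C11-C9 change together, or one after the other? The blind forecast that C2-O10 would change before C11-C9 along the path holds: along the path C11-C9 lags behind C2-O10. C2-O10 is half changed at 34% of the stretch of the path in which the bonds change; C11-C9 is half changed at 50% of that stretch.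

Next, the shape of the path. The blind forecast that the path would run in one stage holds: along the path the bonds change in one stage.

Look once more at the same two bonds, C11-C9 and C2-O10. Once 95% of the stretch of the path in which the bonds change lies behind, the electronic energy at B3LYP-D3(BJ)/def2-SVP in the gas phase has come to 27.5 kcal/mol below the minimum at the reactant end of the path; C11-C9 measures 2.33 Å (bond order 0.08), C2-O10 measures 2.35 Å (0.02). From the point at 95% of that stretch the energy has 31.9 kcal/mol yet to fall to the minimum at the product end of the path. The step has a reaction energy of -59.4 kcal/mol in electronic energy between the minima at the two ends of the path at B3LYP-D3(BJ)/def2-SVP in the gas phase.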